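`Fc1ccccc1[C:4]1=[CH:6][C@@H:2]2[CH:9]=[CH:3][C@H:10]1[CH2:5][CH2:1]2`

Start with the drawing and the aryl group. A benzene ring with one fluorine, on the carbon next to its point of attachment, sits on C4, which is one end of the double bond between C4 and C6. C4 is bonded directly to C10, one of the two bridgehead carbons, and it reaches the other bridgehead, C2, through C6. Each bridgehead carries one hydrogen. The second double bond lies between C9 and C3 and bears no substituent. Between C10 and C2 runs a two-carbon bridge of methylene groups, C5 and C1.

The step as drawn is `Fc1ccccc1[C:4]1=[CH:6][C@@H:2]2[CH:9]=[CH:3][C@H:10]1[CH2:5][CH2:1]2>>Fc1ccccc1-[c:4]1[cH:6][cH:2][cH:9][cH:3][cH:10]1.[CH2:5]=[CH2:1]`. The step drawn here, read from left to right, is a retro-Diels-Alder loss of an alkene from a bicyclooctadiene to an arene.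

Two bonds must break, C2-C1 and C10-C5. The methylene pair leaves as ethene, and C5-C1 rises to a double bond. The six carbons C4, C6, C2, C9, C3 and C10 stay in their ring, which is drawn as a benzene ring in the product. The fluorine-bearing ring takes no part in the bonds that change and stays attached to C4.

The saddle point and the minima on both sides were optimised at B3LYP-D3(BJ)/def2-SVP; every other level here is a single point on those structures. What does it cost to reach the saddle point at that level? What do the other levels give for the same structures? And what reaction energy belongs to each of them?

From here on, what follows is electronic energy at B3LYP-D3(BJ)/def2-SVP in the gas phase wherever nothing else is named, with each barrier counted from the reactant at its lowest located minimum. Reaching the saddle point takes a barrier of 30.1 kcal/mol in electronic energy above the reactant at its lowest located minimum at B3LYP-D3(BJ)/def2-SVP in the gas phase. The next level keeps the functional and swaps the basis set, and the single point there yields a barrier of 30.1 kcal/mol in electronic energy above the reactant at its lowest located minimum at B3LYP-D3(BJ)/6-31G(d)//B3LYP-D3(BJ)/def2-SVP in the gas phase. Two further levels change the functional and the basis set alike. The first of them yields a barrier of 33.8 kcal/mol in electronic energy above the reactant at its lowest located minimum at M06-2X/6-311+G(d,p)//B3LYP-D3(BJ)/def2-SVP in the gas phase. The second returns a barrier of 36.7 kcal/mol in electronic energy above the reactant at its lowest located minimum at ωB97X-D/6-311+G(d,p)//B3LYP-D3(BJ)/def2-SVP in the gas phase.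

Now the two sides as separate molecules, the aryl product and ethene set against the bicyclic starting material. The calculation arrives at a reaction energy in electronic energy between the separate, relaxed molecules of the two sides at B3LYP-D3(BJ)/def2-SVP in the gas phase that comes to -0.9 kcal/mol. Next, in the same order of levels, stands a reaction energy in electronic energy between the separate, relaxed molecules of the two sides at B3LYP-D3(BJ)/6-31G(d)//B3LYP-D3(BJ)/def2-SVP in the gas phase that comes to -0.7 kcal/mol. Then comes a reaction energy in electronic energy between the separate, relaxed molecules of the two sides at M06-2X/6-311+G(d,p)//B3LYP-D3(BJ)/def2-SVP in the gas phase that comes to 1.6 kcal/mol, and last a reaction energy in electronic energy between the separate, relaxed molecules of the two sides at ωB97X-D/6-311+G(d,p)//B3LYP-D3(BJ)/def2-SVP in the gas phase that comes to 2.0 kcal/mol.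

How far does each barrier lie from the value at the level of the geometry? Take the levels once again in the same order. Going from B3LYP-D3(BJ)/def2-SVP to B3LYP-D3(BJ)/6-31G(d)//B3LYP-D3(BJ)/def2-SVP, in electronic energy in the gas phase, moves the barrier, counted from the reactant at its lowest located minimum, by 0.0 kcal/mol, which counts as about the same. Then, going from B3LYP-D3(BJ)/def2-SVP to M06-2X/6-311+G(d,p)//B3LYP-D3(BJ)/def2-SVP, in electronic energy in the gas phase, raises the barrier, counted from the reactant at its lowest located minimum, by 3.7 kcal/mol. Last, going from B3LYP-D3(BJ)/def2-SVP to ωB97X-D/6-311+G(d,p)//B3LYP-D3(BJ)/def2-SVP, in electronic energy in the gas phase, raises the barrier, counted from the reactant at its lowest located minimum, by 6.7 kcal/mol.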